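What stands on the atoms that will react? In `COC(=O)[N-:2][N+:4](C)=[CH2:5]` the formally negative N2 carries an ester group and is bonded to the formally positive N4. N4 carries a methyl group and is joined by a double bond to the methylene carbon C5. In `C[C:1]#[C:6]CC#N` a triple bond joins C1 and C6. C1 carries a methyl group and C6 carries a cyanomethyl group, with one methylene carbon between C6 and the cyano group.

Which bonds can form? N2 and C5 are the two ends that react, and each needs one carbon of the alkyne. There are two ways to pair them. Path 2 is drawn as `COC(=O)[N-:2][N+:4](C)=[CH2:5].C[C:1]#[C:6]CC#N>>COC(=O)[N:2]1[N:4](C)[CH2:5][C:6](CC#N)=[C:1]1C`. There C5-C6 forms and N2-C1 forms, and the carbon with the methyl group ends up bonded to N2. Path 1 is drawn as `COC(=O)[N-:2][N+:4](C)=[CH2:5].C[C:1]#[C:6]CC#N>>COC(=O)[N:2]1[N:4](C)[CH2:5][C:1](C)=[C:6]1CC#N`. There C5-C1 forms and N2-C6 forms, and the carbon with the cyanomethyl group ends up bonded to N2. On both paths C5-N4 drops to a single bond, and the triple bond between C1 and C6 becomes a double bond. Each product is a ring of five atoms.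

Which alkyne carbon should C5 seek? From the structures the forecaster mistook C5 for the soft nucleophilic end, though in an azomethine imine like this one the nucleophilic end is the terminal nitrogen, N2. The forecaster reasoned that the ester group would moderate N2. It reasoned that the better electrophilic site on the alkyne would set the outcome. The forecaster thought that the methyl group would act as a weak donor and draw the empty orbital onto C1. It argued that the cyanomethyl group would act as an inductive acceptor at C6 and push the weight of the empty orbital onto C1. On that mistaken view of C5, both effects should point the same way, with C5 bonding to C1 and N2 to C6. The forecaster reasoned that these effects would be weak and would leave the two transition states close in energy. The forecaster expected that path 1 would have the lower barrier. It guessed a figure for the gap between the two barriers.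

The level is ωB97M-V/def2-TZVP//B3LYP-D3(BJ)/def2-SVP in the gas phase, the energies are given in electronic energy and a barrier is counted from the separated molecules, unless something else is named. As to the two barriers, the blind forecast that path 1 would have the lower barrier does not hold: the barrier in electronic energy above the separated molecules at ωB97M-V/def2-TZVP//B3LYP-D3(BJ)/def2-SVP in the gas phase on path 1, 8.1 kcal/mol, is higher than that on path 2, 7.0 kcal/mol. The blind forecast of 2.0 kcal/mol for the gap by which path 1 would lie below the other, both barriers taken in electronic energy above the separated molecules at ωB97M-V/def2-TZVP//B3LYP-D3(BJ)/def2-SVP in the gas phase, came out 3.1 kcal/mol too large.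

How do the two paths stand against each other? Path 2 is favoured over path 1, of the paths computed. In figures, the barrier in electronic energy above the separated molecules at ωB97M-V/def2-TZVP//B3LYP-D3(BJ)/def2-SVP in the gas phase of path 1 lies 1.1 kcal/mol above that of path 2.

How far have the new bonds come at the saddle points? Bond orders are Wiberg bond orders in the IAO basis and charges are IAO charges, at B3LYP-D3(BJ)/def2-SVP. The transition state is early in both paths. C5-C6 has made 30% of its change in bond order at the transition state of path 2, and N2-C1 has made 19% of its change in bond order. The other path joins the same two ends to the opposite alkyne carbons: C5-C1 has made 29% of its change in bond order at the transition state of path 1, and N2-C6 has made 22% of its change in bond order.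

What charge do the two alkyne carbons carry at those points? The calculation has a charge of -0.13 e on C6 at the transition state of path 2 beside a charge of 0.02 e on C1. The other path has a charge of -0.08 e on C1 at the transition state of path 1 beside a charge of -0.01 e on C6. Turning to the atoms of the other molecule, the two paths are about the same in the charge on C5 and the charge on N2, all at the transition state.

What of the two products? The reaction energy in electronic energy between the separate, relaxed molecules of the two sides at ωB97M-V/def2-TZVP//B3LYP-D3(BJ)/def2-SVP in the gas phase on path 2, -68.3 kcal/mol, and that on path 1, -67.8 kcal/mol, are about the same.

One question remains, and it concerns the pair of barriers once more. The barrier in electronic energy above the separated molecules at B3LYP-D3(BJ)/def2-SVP in the gas phase on path 2, 1.8 kcal/mol, and that on path 1, 2.2 kcal/mol, are about the same.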